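In `c1coc(/[CH:4]=[CH:1]\[CH2:9][N:8]=[N+:7]=[N-:5])c1>>c1coc([C@@H:4]([N:5]=[N+:7]=[N-:8])[CH:1]=[CH2:9])c1`, a furan ring, attached through the carbon next to its oxygen, sits on C4, one end of the double bond C4-C1, and C4 and C1 each bear one hydrogen. C1 carries the methylene carbon C9, and the furan ring and C9 are drawn cis across that double bond. C9 holds the azide through N8; N7 is the central nitrogen with the formal positive charge, and N5 is the terminal nitrogen with the formal negative charge. The step drawn here, read from left to right, is a [3,3]-sigmatropic shift of an allylic azide (Winstein rearrangement). The new bond N5-C4 forms, joining the terminal nitrogen of the azide to the carbon that bears the furan ring, and N8-C9 breaks. C9-C1 rises to a double bond, and C1-C4 drops to a single bond. In the product, C4 is a stereocentre bearing hydrogen, the furan ring, N5 and a vinyl group made up of C1 and C9, and N8 is now the terminal nitrogen of the azide. One level throughout, B3LYP-D3(BJ)/def2-SVP, gas phase, geometries and harmonic frequencies included; in this class one molecule passes through the saddle point; each barrier is taken from the reactant at its lowest located minimum. The zero-point energy is the vibrational energy left at absolute zero; the saddle point's share less the starting point's is added to the electronic barrier. A correction of -1.6 kcal/mol leads from this step's barrier of 26.6 kcal/mol in electronic energy to 25.0 kcal/mol with zero-point energy. -1.4 kcal/mol is the median correction over 71 of the class's steps, and -1.6 kcal/mol to -1.1 kcal/mol holds four in five of them; the step told here lies at the lower end of that range. Taking 1.4 kcal/mol off the electronic barrier of each of these steps gave the one with zero-point energy to within 0.3 kcal/mol in at least four cases in five: the margin to keep. On this step the rule predicts 25.2 kcal/mol, the calculation finds 25.0 kcal/mol, 0.2 kcal/mol away, inside the margin.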